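`FC(F)[N+:1](=[CH2:5])[CH-:6][C:8]1=[C:4]([CH3:10])CCCC1>>FC(F)[N:1]([CH3:5])/[CH:6]=[C:8]1/CCCC[C:4]1=[CH2:10]`

`C[N+:1](=[CH2:5])[CH-:6][C:8]1=[C:4]([CH3:10])CCCC1>>C[N:1]([CH3:5])/[CH:6]=[C:8]1/CCCC[C:4]1=[CH2:10]`

Taken from left to right as drawn, each of the two reactions is a [1,6] shift of hydrogen from a methyl group, cis to the dipole on the far carbon of the vinyl group, to the methylene end of a vinyl azomethine ylide, giving an N-methyl-1-aminodiene.

One group separates the two reactions: the difluoromethyl member carries a difluoromethyl group on N1 where the methyl member carries a methyl group. On the left-hand side of each stands a vinyl azomethine ylide built on a six-membered carbocycle. Its N1 is positively charged, doubly bonded to the methylene carbon C5 and singly bonded to the negatively charged C6. C6 is attached to the ring carbon C8, C8 is doubly bonded to the ring carbon C4, and C4 bears the methyl carbon C10, which holds H10. On the right-hand side of each stands a neutral amine, with a diene attached to N1 through C6. In both reactions the H10-C5 bond forms and the H10-C10 bond breaks. C5 is a methyl carbon on N1 on the right-hand side, and C10 is an exocyclic methylene carbon. N1-C5 drops to a single bond, and C4-C8 drops to a single bond. C8-C6 rises to a double bond, and C10-C4 rises to a double bond. The changed group is bonded to N1 on both sides, and N1 is itself an atom whose bonds change. C5 and C6 stand one atom from the group, with N1 between, and C8, C4 and C10 lie further off, along the chain beyond C6.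

The same structures, optimised at B3LYP-D3(BJ)/def2-SVP, are used for both kinds of energy, and the harmonic frequencies come from that level; neither the level nor the medium changes: each number is a reaction energy at B3LYP-D3(BJ)/def2-SVP in the gas phase; lower means more negative or less positive, and a lower member is named only where the two differ by more than 1.0 kcal/mol; either member's reaction energy is a difference between the reactant and the product, each at its lowest located minimum: right-hand side less left-hand side; in the free energies the temperature is 298.15 K and each molecule is an ideal gas at 1 atm.

In electronic energy, -30.4 kcal/mol is computed as the reaction energy of the difluoromethyl member, -21.2 kcal/mol as that of the methyl member, so that the difluoromethyl member lies 9.2 kcal/mol lower.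

Taken in free energy, the reaction energy is -29.3 kcal/mol in the difluoromethyl member's case and -20.0 kcal/mol in the methyl member's: a difference of 9.3 kcal/mol, and the difluoromethyl member lies lower.

The methyl member's reaction energy less the difluoromethyl member's equals the energy of an exchange on paper, in which the methyl member's reaction runs forwards and the difluoromethyl member's backwards.

The shifts from electronic energy to free energy are +1.1 kcal/mol (the difluoromethyl member) and +1.2 kcal/mol (the methyl member); the difference reads +9.2 kcal/mol in electronic energy and +9.3 kcal/mol in free energy and so changes by 0.1 kcal/mol.

From 63 reactions of this class 58 pairs were formed and counted: a reaction energy shifts by 1.4 kcal/mol in the median, a difference by 0.4 kcal/mol (sizes only); eight in ten differences change by 1.4 kcal/mol at most; a lower member is named in electronic energy in 51 pairs; in free energy that member stays lower in 48, gives way in none, and the call is too close in 3; the pairs counted for the class include this pair.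

On a further pair from this class, the difference in free energy can be put equal to the one in electronic energy, a rule that is off by 1.4 kcal/mol or less eight times out of ten; the ranking is kept in 48 of 51 ranked pairs; a difference changes by 0.4 kcal/mol in the median, a reaction energy on its own shifts by 1.4 kcal/mol: at least twice as much; what is measured is the change of the kind of energy, not the error of the harmonic treatment.

In this pair the difference changes by 0.1 kcal/mol, within the rule's 1.4 kcal/mol; and the difluoromethyl member keeps the lower reaction energy from electronic energy to free energy.

How often such an estimate holds was counted on some computed cases of the class; for further cases it may hold less often.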